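On seeing `N#Cc1cccc([N:8]=[N+:2]=[N-:7])c1.O=C(C(F)(F)F)[CH:6]=[CH2:9]>>N#Cc1cccc([N:8]2[N:2]=[N:7][C@@H:6](C(=O)C(F)(F)F)[CH2:9]2)c1`, the forecaster thought of a three-atom azide adding across a two-atom alkene. The step drawn here, read from left to right, is a 1,3-dipolar cycloaddition of an azide to an alkene. Partner A is `N#Cc1cccc([N:8]=[N+:2]=[N-:7])c1`, which bears N2, N7 and N8, and partner B is `[CH2:9]=[CH:6]C(=O)C(F)(F)F`, which bears C6 and C9. In the drawn structures N8 carries the aryl ring with its cyano group, N2 stands in the middle of the azide chain, and N7 is the terminal nitrogen. C9 is the terminal methylene carbon of the alkene, and C6 bears the carbonyl group with its trifluoromethyl group. The two new bonds are N8-C9 and N7-C6, and they close a five-membered ring made of N8, N2, N7, C6 and C9.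

The forecaster reasoned that the trifluoromethyl ketone would make the alkene strongly electron-poor. It expected the s-cis carbonyl to conjugate with the vinyl group, and it reasoned that C9 should then carry the largest coefficient of the empty orbital. The forecaster judged N8 to be the most nucleophilic site of the azide. It expected the approach of N8 to C9 to be the dominant interaction. The forecaster concluded that N8-C9 should be noticeably shorter than N7-C6 at the transition state. It pictured a ring still far from planar and an azide only partly bent. The forecaster concluded that the expected distances would place the transition state at a central position on the path. The forecaster pictured the barrier as that of a moderately slow thermal process. It reasoned that bringing two partners into a cyclic array should cost free energy, and it expected the chosen functional to firm up the barrier. The forecaster thought the cyano group would slightly weaken the donor ability of the azide and nudge the barrier upward. It expected the electron-poor alkene to keep the step reasonably accessible.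

In the calculation, the path has a single stage. The saddle point has an N8-C9 distance of 2.02 Å at the transition state, and the forecast of 2.12 Å for N8-C9 is 0.10 Å longer than the calculated value and counts as a hit. On the other side of the ring, the optimised structure has an N7-C6 distance of 2.27 Å. The forecast of 2.38 Å for N7-C6 is 0.11 Å longer than the calculated value and counts as a hit. The product end of the path has an N8-C9 distance of 1.46 Å at the product end of the path and an N7-C6 distance of 1.50 Å.

How far have the bonds come at the saddle point? By bond order is meant the Wiberg bond order in the IAO basis, by charge the IAO charge, at B3LYP-D3(BJ)/def2-SVP. The two new bonds show a bond order of 0.41 for N8-C9 at the transition state and a bond order of 0.29 for N7-C6. Inside the azide and the alkene, the same structure has a bond order of 1.38 for N8-N2, a bond order of 2.15 for N2-N7 and a bond order of 1.47 for C9-C6. N8-C9 has covered 42% of the way to its product bond order, and N7-C6 has covered 30% of the way to its product bond order. On average the two forming bonds stand at 36% of their change in bond order. The blind forecast that the transition state would be central does not hold: this is an early transition state.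

The electrons of the two molecules come next. Between the partners, partner A has given up 0.05 e of charge at the transition state, and partner B has taken up 0.05 e of charge at the transition state. For the frontier orbitals, the gap from the HOMO of partner B to the LUMO of partner A at B3LYP-D3(BJ)/def2-SVP, 6.0 eV, is larger than the gap from the HOMO of partner A to the LUMO of partner B at B3LYP-D3(BJ)/def2-SVP, 4.3 eV.

The energies of the step remain. What follows is free energy (harmonic, 1 atm) at ωB97X-D/def2-TZVP on geometries from B3LYP-D3(BJ)/def2-SVP in the gas phase, with each barrier counted from the complex of the two partners, wherever nothing else is named. Bending the two molecules into their saddle-point shapes enters the balance as well: the electronic distortion energy of partner A at B3LYP-D3(BJ)/def2-SVP in the gas phase, 18.6 kcal/mol, is larger than that of partner B, 6.4 kcal/mol. Against this cost the calculation sets an electronic interaction energy of -15.7 kcal/mol between the two distorted partners at the transition state at B3LYP-D3(BJ)/def2-SVP in the gas phase. The step as a whole comes with a reaction energy of -14.3 kcal/mol at ωB97X-D/def2-TZVP//B3LYP-D3(BJ)/def2-SVP in the gas phase, in free energy (harmonic, 1 atm), between the minima at the two ends of the path. For the climb itself, the first figure is a barrier of 9.2 kcal/mol at B3LYP-D3(BJ)/def2-SVP in the gas phase, in electronic energy, above the separated molecules. Finally the calculation arrives at a barrier of 23.5 kcal/mol at ωB97X-D/def2-TZVP//B3LYP-D3(BJ)/def2-SVP in the gas phase, in free energy (harmonic, 1 atm), above the complex of the two partners. The blind forecast of 24.0 kcal/mol for the barrier in free energy (harmonic, 1 atm) above the complex of the two partners at ωB97X-D/def2-TZVP//B3LYP-D3(BJ)/def2-SVP in the gas phase lies 0.5 kcal/mol over the calculated value and counts as a hit.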